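At what distance do the two reacting carbons stand at the transition state of this step?

The step as drawn: `CC1(C)CCC[C@@]2(C)C3=C(CC[C@H]12)C[C@@]1(O)C[C@@H]3C(=O)[C:1]1=[CH2:8].C[C:7](C)C>>CC1(C)CCC[C@@]2(C)C3=C(CC[C@H]12)C[C@@]1(O)C[C@@H]3C(=O)[C:1]1[CH2:8][C:7](C)(C)C`

The change drawn is an attack of a carbon radical at the methylene end of an alkene that bears a carbonyl group.

Which bonds change? One bond forms, C8-C7, between the methylene carbon C8 of the substrate and the radical carbon C7 of the tert-butyl radical. No bond breaks in the drawing. The double bond C8-C1 turns into a single bond, and in the product C1 is the radical carbon.

Which groups sit on the reacting atoms? C8 bears two hydrogens. C7 bears three methyl groups. C1 is a ring atom, bonded to the carbon of the carbonyl group and to a ring carbon that carries a hydroxyl group.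

How long is the double bond in the substrate? The computed structure shows C8-C1 of length 1.32 Å at the path's start.

And at the saddle point, how far apart are C8 and C7, and how long is C8-C1? The optimised structure shows a C8-C7 separation of 2.37 Å at the saddle point, beside C8-C1 measuring 1.35 Å in the transition state.

What do these two bonds look like in the product? The computed structure has C8-C7 measuring 1.55 Å at the path's product end, beside a C8-C1 distance of 1.48 Å in the path's last minimum.

What is the barrier, and where does the step finish? As for the energies, the zero is the complex of both partners, with gas-phase electronic energy. Behind the structures and energies stands a neural network potential named OrbMol v2. The calculation gives a barrier of 1.8 kcal/mol. The step closes with a reaction energy of -29.4 kcal/mol, from one end of the path to the other. Just one starting arrangement and conformer of the partners was followed. The potential mimics ωB97M-V/def2-TZVPD.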